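Groups first, off the drawing of the diazo partner `CC[C:3](C)=[N+:2]=[N-:7]`: C3 carries a methyl and an ethyl group, N2 sits in the middle, and N7 is the terminal nitrogen. The two alkynes are `FC[C:6]#[CH:9]` for the fluoro member and `CCCC[C:6]#[CH:9]` for the propyl member. In both, C9 is the terminal carbon with its hydrogen, and C6 carries a methylene group. That methylene holds a fluorine in the fluoro member and a propyl chain in the propyl member. Note to self: the change sits on the atom next to C6, and C6 is a carbon that gets a new bond.

The drawn steps, side by side: `CC[C:3](C)=[N+:2]=[N-:7].FC[C:6]#[CH:9]>>CC[C@@:3]1(C)[N:2]=[N:7][CH:9]=[C:6]1CF` and `CC[C:3](C)=[N+:2]=[N-:7].CCCC[C:6]#[CH:9]>>CCCC[C:6]1=[CH:9][N:7]=[N:2][C@@:3]1(C)CC`. In each, C3-C6 and N7-C9 form, and a ring of five atoms closes through C3, N2, N7, C9 and C6. C3-N2 drops to a single bond, and C6-C9 drops from a triple to a double bond.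

The forecaster reasoned that a diazo compound with two alkyl groups on its carbon would donate into the empty orbital of the alkyne. It reasoned that the fluorine should pull density out of the alkyne and tighten the forming interaction, while the alkyl chain should push density in. The forecaster expected the fluoro member to have the lower barrier. It reasoned that the pull would have to pass through one saturated carbon, and it expected that to limit the gap.

What follows is electronic energy at ωB97M-V/def2-TZVP on geometries from B3LYP-D3(BJ)/def2-SVP in the gas phase, with each barrier counted from the separated molecules, wherever nothing else is named. The blind forecast that the fluoro member would have the lower barrier holds: the barrier in electronic energy above the separated molecules at ωB97M-V/def2-TZVP//B3LYP-D3(BJ)/def2-SVP in the gas phase for the propyl member, 14.3 kcal/mol, is higher than that for the fluoro member, 11.2 kcal/mol. As for the size of the gap, the blind forecast of 1.5 kcal/mol for the gap by which the fluoro member would lie below the other, both barriers taken in electronic energy above the separated molecules at ωB97M-V/def2-TZVP//B3LYP-D3(BJ)/def2-SVP in the gas phase, came out 1.6 kcal/mol too small, which counts as a hit. Member to member, the barrier in electronic energy above the separated molecules at ωB97M-V/def2-TZVP//B3LYP-D3(BJ)/def2-SVP in the gas phase of the propyl member lies 3.1 kcal/mol above that of the fluoro member.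

Now the transition states themselves. The bond orders are of Wiberg's kind, in the IAO basis and the charges are IAO charges, at B3LYP-D3(BJ)/def2-SVP. Where do they sit on the path? The transition state is early in both members.

Next, the two forming bonds: C3-C6 at the carbon beside the change, then N7-C9. C3-C6 and N7-C9 are about equally far along at the transition state of the fluoro member. Across the pair, the two members are about the same in the mean share of their change in bond order that the two forming bonds have made, the charge on C3, the charge on N7 and the synchronicity, all at the transition state.

Now the two alkyne carbons, starting at the one that carries the methylene. At C6, the charge on C6 at the transition state of the propyl member, -0.07 e, is more positive than that at the transition state of the fluoro member, -0.10 e. Out at the terminal carbon, the charge on C9 at the transition state of the propyl member, -0.26 e, is more negative than that at the transition state of the fluoro member, -0.22 e.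

Then the end of the step, with the ring closed: the reaction energy in electronic energy between the separate, relaxed molecules of the two sides at ωB97M-V/def2-TZVP//B3LYP-D3(BJ)/def2-SVP in the gas phase for the fluoro member, -62.3 kcal/mol, is lower than that for the propyl member, -60.5 kcal/mol.

One last look, at the level of the geometries: the barrier in electronic energy above the separated molecules at B3LYP-D3(BJ)/def2-SVP in the gas phase for the propyl member, 11.3 kcal/mol, is higher than that for the fluoro member, 8.1 kcal/mol.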